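Bonds to make and break in `CC(C)C[C:1]#[N+:9][CH-:8][C:4](C#N)=[CH2:3]>>CC(C)C[C:1]1=[N:9][CH:8]=[C:4](C#N)[CH2:3]1`: C1-C3 forms, and none is drawn as broken. The step drawn here, read from left to right, is a 1,5-electrocyclisation of a C-vinyl nitrile ylide.

Reading the left side: C1 carries the isobutyl chain and is triple-bonded to N9, which bears the plus charge. N9 is joined to C8, a carbon with one hydrogen and the minus charge. C8 is joined to C4, which holds the cyano group, and C4 is double-bonded to the methylene end, C3. So the atoms run C1, N9, C8, C4, C3 in a line, and the new bond joins the two ends of that line.

Reading the right side: the ring has five atoms, C1, N9, C8, C4 and C3, and the formal charges are gone. C1-N9 is drawn triple on the left and double on the right. C8-C4 rises to a double bond, and C4-C3 drops to a single bond. The cyano group stays on C4, and C8 keeps its hydrogen.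

Where the structures come from: the saddle point and the minima on both sides were optimised at B3LYP-D3(BJ)/def2-SVP in the gas phase, and every other level here is a single point on those same structures.

Open questions for later me: how high is the barrier to closing C1-C3, how much energy does the step give off, and how far does each number differ from level to level?

Convention for what comes next: unless something else is named, barriers are counted from the reactant at its lowest located minimum and given in electronic energy, in the gas phase, at B3LYP-D3(BJ)/def2-SVP. For this step the calculation finds a 13.4 kcal/mol barrier at B3LYP-D3(BJ)/def2-SVP in the gas phase, in electronic energy, above the reactant at its lowest located minimum. The step as a whole comes out with a reaction energy of -43.0 kcal/mol at B3LYP-D3(BJ)/def2-SVP in the gas phase, in electronic energy, between the reactant and the product, each at its lowest located minimum.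

Now the single points, one name at a time. I start with the level whose name opens like that of the geometry's own. The same structures carry a 13.8 kcal/mol barrier at B3LYP/6-31G(d)//B3LYP-D3(BJ)/def2-SVP in the gas phase, in electronic energy, above the reactant at its lowest located minimum. The whole step has a reaction energy of -44.5 kcal/mol at B3LYP/6-31G(d)//B3LYP-D3(BJ)/def2-SVP in the gas phase, in electronic energy, between the reactant and the product, each at its lowest located minimum. In electronic energy in the gas phase, the change from B3LYP-D3(BJ)/def2-SVP to B3LYP/6-31G(d)//B3LYP-D3(BJ)/def2-SVP moves the barrier, counted from the reactant at its lowest located minimum, by 0.4 kcal/mol: the two values count as about the same.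

Three levels remain, and their names share one basis set. I take them one functional after another. The step gets a 13.1 kcal/mol barrier at M06-2X/def2-TZVP//B3LYP-D3(BJ)/def2-SVP in the gas phase, in electronic energy, above the reactant at its lowest located minimum. From end to end it carries a reaction energy of -48.1 kcal/mol at M06-2X/def2-TZVP//B3LYP-D3(BJ)/def2-SVP in the gas phase, in electronic energy, between the reactant and the product, each at its lowest located minimum. In electronic energy in the gas phase, the change from B3LYP-D3(BJ)/def2-SVP to M06-2X/def2-TZVP//B3LYP-D3(BJ)/def2-SVP moves the barrier, counted from the reactant at its lowest located minimum, by 0.3 kcal/mol: the two values count as about the same.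

Next name on my list. The saddle point now stands at an 11.5 kcal/mol barrier at PBE0-D3(BJ)/def2-TZVP//B3LYP-D3(BJ)/def2-SVP in the gas phase, in electronic energy, above the reactant at its lowest located minimum. The two ends of the step are separated by a reaction energy of -49.7 kcal/mol at PBE0-D3(BJ)/def2-TZVP//B3LYP-D3(BJ)/def2-SVP in the gas phase, in electronic energy, between the reactant and the product, each at its lowest located minimum. In electronic energy in the gas phase, the change from B3LYP-D3(BJ)/def2-SVP to PBE0-D3(BJ)/def2-TZVP//B3LYP-D3(BJ)/def2-SVP lowers the barrier, counted from the reactant at its lowest located minimum, by 1.9 kcal/mol.

Last name on my list. The closing of the ring has a 10.1 kcal/mol barrier at ωB97M-V/def2-TZVP//B3LYP-D3(BJ)/def2-SVP in the gas phase, in electronic energy, above the reactant at its lowest located minimum. For the whole step the calculation has a reaction energy of -52.2 kcal/mol at ωB97M-V/def2-TZVP//B3LYP-D3(BJ)/def2-SVP in the gas phase, in electronic energy, between the reactant and the product, each at its lowest located minimum. In electronic energy in the gas phase, the change from B3LYP-D3(BJ)/def2-SVP to ωB97M-V/def2-TZVP//B3LYP-D3(BJ)/def2-SVP lowers the barrier, counted from the reactant at its lowest located minimum, by 3.3 kcal/mol.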